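`CC/[C:5](C(=[OH+])[CH:9]=[CH2:3])=[CH:6]\C(F)(F)F`

Straight off the drawing, at the reacting carbons: C5 carries an ethyl group, C6 carries a trifluoromethyl group and one hydrogen, C9 carries one hydrogen and C3 carries two, in `CC/[C:5](C(=[OH+])[CH:9]=[CH2:3])=[CH:6]\C(F)(F)F>>CC[C:5]1=C(O)[CH+:9][CH2:3][C@H:6]1C(F)(F)F`. The step drawn here, read from left to right, is a Nazarov cyclisation. The reactant is an open-chain cation, and its formal positive charge stands on the oxygen of a protonated carbonyl group. The carbonyl carbon has no label of its own. It is bonded to that oxygen and to two alkene arms, C9 on one side and C5 on the other. One arm is the C3-C9 double bond, with C3 as a methylene end. The other is the C5-C6 double bond, which holds the ethyl group at C5 and the trifluoromethyl group at C6. The chain through both arms runs C3, C9, the carbonyl carbon, C5, C6, so C3 and C6 are its two ends. Nothing enters or leaves: one cation goes in, one cation comes out, and the two are isomers. C3-C6 forms and joins those two ends. C3-C9 drops to a single bond, and C5-C6 drops to a single bond in the same step. The product is a five-membered carbon ring. In it C3 is a ring methylene, and C6 is a drawn stereocentre with its hydrogen and its trifluoromethyl group. C5 now has a double bond to the former carbonyl carbon, which bears a neutral hydroxyl group, and C9 bears the formal positive charge. Geometries from B3LYP-D3(BJ)/def2-SVP; on them electronic energies in the gas phase, barriers from the reactant at its lowest located minimum. This step's barrier is 14.2 kcal/mol at B3LYP-D3(BJ)/def2-SVP and 14.2 kcal/mol at B3LYP-D3(BJ)/def2-TZVP: it moves by 0.0 kcal/mol. Over 130 steps of the class, computed alike, that change has a median of -0.4 kcal/mol; its middle eight tenths run from -1.5 kcal/mol to +0.2 kcal/mol: this step lies inside that span. Between B3LYP-D3(BJ)/def2-SVP and B3LYP-D3(BJ)/def2-TZVP the class's median move is small, -0.4 kcal/mol: on a next step of this class computed alike it is the allowance that counts: 1.1 kcal/mol around the barrier at B3LYP-D3(BJ)/def2-SVP with the median added, as in eight of ten or more of these steps. For this step too the sum came within the allowance: 13.8 kcal/mol, 0.4 kcal/mol from its barrier at B3LYP-D3(BJ)/def2-TZVP; with nothing added the two barriers lie 0.0 kcal/mol apart; this step is one of the 130 steps counted.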